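The forecaster reasoned that the ring of `O=c1[nH]cno1` would come apart in a cycloreversion, leaving two linear fragments. What can be read off the drawing before any number is asked for? With labels the step is `O=[c:5]1[o:3][n:4][cH:6][nH:7]1>>[N+:4]([O-:3])#[CH:6].O=[C:5]=[NH:7]`. The ring has five atoms. C5-O3 breaks and N7-C6 breaks. O3, N4 and C6 leave as `C#[N+][O-]`, while C5 and N7, with the oxygen outside the ring, leave as `[NH:7]=[C:5]=O`. The hydrogen on N7 stays where it is drawn.

How would the fragments compare with the ring in energy? The forecaster judged that both fragments should lie high, the three-atom one above all, and that the ring should give up some delocalization on opening. From this it expected a step strongly uphill. It therefore expected a late transition state, with both breaking bonds stretched and the fragments close to linear.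

How long should each breaking bond be at that point? The forecaster thought that the carbonyl carbon would win a strong second bond to nitrogen while its bond to the ring oxygen gave way. It expected the carbon-oxygen distance to be the shorter of the two at the saddle point, and it guessed the carbon-nitrogen distance somewhat longer.

How high should the barrier be? The forecaster argued that two sigma bonds would have to be broken with compensation arriving only late, and that no shifting hydrogen could ease the way. On that reasoning it expected a large barrier.

Now to what has to be known. The starting lengths come before anything else: the calculation gives N7-C6 at 1.37 Å at the reactant end of the path and C5-O3 at 1.37 Å. Where do these two stand at the saddle point? The calculation gives N7-C6 at 2.04 Å and C5-O3 at 2.26 Å at the transition state. As for the course of the path, the path runs in one stage.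

Lengths alone do not say how much bonding remains, and a definition is needed: by bond order is meant the Wiberg bond order in the IAO basis, by charge the IAO charge, at B3LYP-D3(BJ)/def2-SVP. On that measure, N7-C6 has made 72% of its change in bond order at the transition state, and C5-O3 has made 81% of its change in bond order. What of the bonds that stay? The calculation gives a C6-N4 bond order of 2.16, an N4-O3 bond order of 1.36 and a C5-N7 bond order of 1.75. Does charge move as the ring opens? On the ring oxygen the calculation gives a charge of -0.22 e on O3 at the reactant end of the path and a charge of -0.36 e on O3 at the transition state.

Only now does the question of height arise, and it needs a convention: energies are given in electronic energy at ωB97M-V/def2-TZVP//B3LYP-D3(BJ)/def2-SVP in the gas phase, unless something else is named, and a barrier is counted from the minimum at the reactant end of the path. The calculation gives a reaction energy of 50.8 kcal/mol in electronic energy between the minima at the two ends of the path at ωB97M-V/def2-TZVP//B3LYP-D3(BJ)/def2-SVP in the gas phase. For the climb it gives a barrier of 78.1 kcal/mol in electronic energy above the minimum at the reactant end of the path at ωB97M-V/def2-TZVP//B3LYP-D3(BJ)/def2-SVP in the gas phase.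

The guesses can then be taken one at a time. On the place of the saddle point along the path: the blind forecast that the transition state would be late holds: the saddle point is late. On the carbon-nitrogen distance: the blind forecast of 2.15 Å for N7-C6 at the transition state came out 0.11 Å too long, which counts as a hit. On the carbon-oxygen distance: the forecast of 2.02 Å for C5-O3 came out 0.24 Å too short. On the height: the blind forecast of 45.0 kcal/mol for the barrier in electronic energy above the minimum at the reactant end of the path at ωB97M-V/def2-TZVP//B3LYP-D3(BJ)/def2-SVP in the gas phase came out 33.1 kcal/mol too low.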